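`[CH2:6]=[CH:2]CN(C(Nc1nc2ccc(OC(F)(F)F)cc2s1)=O)c1[c:5]cc(O)cc1O`

Two bonds carry this step, C6-C5 and C6-C2: `[CH2:6]=[CH:2]CN(C(Nc1nc2ccc(OC(F)(F)F)cc2s1)=O)c1[c:5]cc(O)cc1O>>O=C(N1C[CH:2][CH2:6][c:5]2cc(O)cc(O)c12)Nc1nc2ccc(cc2s1)OC(F)(F)F`. The drawing shows a closure of a six-membered ring by an aryl radical onto an allyl group. On the left, C5 is the radical carbon of the aryl ring and bears no hydrogen. One ring neighbour of C5 bears a nitrogen, and that nitrogen also carries the carbonyl group and the allyl group. The methylene of the allyl group links the nitrogen to C2, and C2 is double-bonded to the terminal carbon C6. Neither hydroxyl group sits on a carbon next to C5. The benzothiazole with its trifluoromethoxy group is attached to the carbonyl group through a second nitrogen. C6-C5 forms, so a ring closes through C5, C6, C2, the methylene, the nitrogen and the aryl carbon that bears it. C6-C2 turns into a single bond, and on the right C2 is the radical carbon. How long is the forming contact at the saddle point, and how does C6-C2 there compare with the two sides of the step? The transition state has C6-C5 at 2.33 Å in the transition structure and a C6-C2 distance of 1.35 Å in the transition structure. The two sides give the comparison: a C6-C2 distance of 1.32 Å at the reactant end and a C6-C2 distance of 1.49 Å at the product end of the path. The closed ring has C6-C5 measuring 1.51 Å at the product end. How high is the barrier to this closure, and what energy separates the two sides? For the energies, gas-phase electronic energy is meant, counted from the minimum at the start of the path. A neural network potential named OrbMol v2 yielded coordinates and energies. The closure has a barrier of 4.6 kcal/mol. The calculation places the step at a -38.6 kcal/mol reaction energy, from start to end of the path. The barrier is that of a single initial conformer. The potential was built to copy ωB97M-V/def2-TZVPD.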